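The question is how high the barrier of the step `C[CH2:1]/[N:6]=[N:4]\[C:2](=O)O>>C[CH:1]=[N+:6]=[N-:4].O=[CH:2]O` lies, how long the changing bonds are at the transition state, and where that transition state stands on the path.

The forecaster could see the structures and the list of bonds that change, but it could see no number of the calculation. In the reactant `C[CH2:1]/[N:6]=[N:4]\[C:2](=O)O`, C1 carries a methyl group and H1 and is joined to N6. N6 is double-bonded to N4, and N4 is joined to the carboxyl carbon C2. The products are `C[CH:1]=[N+:6]=[N-:4]` and `O=[CH:2]O`. H1 has to travel from C1 to C2. C1-H1 breaks, C2-H1 forms, C2-N4 breaks, and C1-N6 rises to a double bond. N6 stays on C1 and N4 stays on N6, so the two nitrogen atoms end up in the diazo group of the first product. C2 keeps both of its oxygen atoms and ends up as the carbon of formic acid. The reacting atoms C1, N6, N4, C2 and H1 form a ring of five atoms at the transition state.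

From these structures the forecaster reasoned that this ring would be tighter than the arrangement of a relaxed hydrogen shift. That tightness should force a bent hydrogen transfer and should raise the barrier above what a relaxed shift would cost. It reasoned that the methyl group on C1 would help a little by supporting the new carbon-nitrogen multiple bonding. The carboxyl group on C2 was thought to be an acceptor for a hydrogen arriving with partial hydride character. The forecaster judged that these groups would help too little to offset a tight hydrogen transfer with heavy-atom cleavage in the same step. It reasoned that the diazo product would be a high-energy species and that formic acid formation would not pay for all of it. From this the forecaster inferred that the transition state should be central. The forecaster pictured the hydrogen as roughly shared at that point. It expected C1-H1 to be somewhat shorter than C2-H1 because the migrating hydrogen should still lean toward its origin.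

Now to the calculated path. The energies come first: barriers are counted from the minimum at the reactant end of the path; unless something else is named they are given in electronic energy, in the gas phase, at ωB97M-V/def2-TZVP//B3LYP-D3(BJ)/def2-SVP. The step carries an 11.4 kcal/mol reaction energy in electronic energy between the minima at the two ends of the path at ωB97M-V/def2-TZVP//B3LYP-D3(BJ)/def2-SVP in the gas phase. The climb to the saddle point comes to a barrier of 50.2 kcal/mol in electronic energy above the minimum at the reactant end of the path at ωB97M-V/def2-TZVP//B3LYP-D3(BJ)/def2-SVP in the gas phase. The blind forecast of 44.0 kcal/mol for the barrier in electronic energy above the minimum at the reactant end of the path at ωB97M-V/def2-TZVP//B3LYP-D3(BJ)/def2-SVP in the gas phase lies 6.2 kcal/mol under the calculated value.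

The saddle point carries a single imaginary frequency of 1362i cm-1, and the path has a single stage. Which bonds carry that motion? C2-H1 makes up 52% of the stretching of the three forming and breaking bonds in the imaginary mode, C1-H1 makes up 48% of the stretching of the three forming and breaking bonds in the imaginary mode, and C2-N4 makes up 0% of the stretching of the three forming and breaking bonds in the imaginary mode.

Next come the three bonds that form or break, one at a time. The departing hydrogen starts from C1-H1 at 1.10 Å at the reactant end of the path and stretches to C1-H1 at 1.39 Å at the transition state. The forecast of 1.38 Å for C1-H1 is 0.01 Å shorter than the calculated value and counts as a hit. The receiving carbon shows C2-H1 at 1.40 Å, against C2-H1 at 1.12 Å at the product end of the path. The blind forecast of 1.42 Å for C2-H1 at the transition state is 0.02 Å longer than the calculated value and counts as a hit. The heavy-atom bond runs from C2-N4 at 1.46 Å at the reactant end of the path to C2-N4 at 2.28 Å at the transition state.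

The remaining question is how far each bond has come at the transition state. For this measure, bond orders are Wiberg bond orders in the IAO basis and charges are IAO charges, at B3LYP-D3(BJ)/def2-SVP. The forming and breaking bonds show C2-H1 with a bond order of 0.48 at the transition state, C1-H1 with a bond order of 0.45 and C2-N4 with a bond order of 0.28. The chain between C1 and N4 has C1-N6 with a bond order of 1.15 and N4-N6 with a bond order of 2.25. C2-H1 has made 54% of its change in bond order, and C1-H1 has made 52% of its change in bond order. C2-N4 has made 71% of its change in bond order, and at the transition state, C2-N4 is further along than C1-H1. The three forming and breaking bonds have made 59% of their change in bond order on average at the transition state, with a synchronicity of 0.90 at the transition state. The blind forecast that the transition state would be central holds: the transition state is central.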